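What is the barrier of the step below, and from which zero and at which level is it quoted?

In `CC(C)(C)[CH:4]=[N+:1]=[N-:5].N#CC[C:2]#[CH:3]>>CC(C)(C)[C@@H:4]1[N:1]=[N:5][CH:3]=[C:2]1CC#N`, C4 carries a tert-butyl group and one hydrogen and is bonded to N1, which carries the terminal N5; at the triple bond, C3 is the terminal carbon with its hydrogen, and C2 carries a cyanomethyl group. As drawn, from left to right, this step is a 1,3-dipolar cycloaddition of a diazo compound to an alkyne. The new bonds are C4-C2 and N5-C3. The product `CC(C)(C)[C@@H:4]1[N:1]=[N:5][CH:3]=[C:2]1CC#N` is a five-membered ring with C4 as its saturated carbon.

The forecaster reasoned that one methylene insulated the cyano group from the triple bond. It judged the alkyne close to an ordinary alkyl alkyne. The barrier should lie above that of an alkyne with an acceptor group and below that of a purely alkyl case. The tert-butyl group was expected to add some cost in the transition state. The forecaster reasoned that pi bonds traded for sigma bonds would release much energy, and that the diazo group would give up its charge-separated linear form. It thought that the saturated ring carbon would limit the gain.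

For the numbers, the level is ωB97M-V/def2-TZVP//B3LYP-D3(BJ)/def2-SVP in the gas phase, the energies are given in electronic energy and a barrier is counted from the separated molecules, unless something else is named. The calculation gives a barrier that comes to 12.6 kcal/mol above the separated molecules, in electronic energy at ωB97M-V/def2-TZVP//B3LYP-D3(BJ)/def2-SVP in the gas phase. The blind forecast of 17.0 kcal/mol for the barrier in electronic energy above the separated molecules at ωB97M-V/def2-TZVP//B3LYP-D3(BJ)/def2-SVP in the gas phase turned out 4.4 kcal/mol too high.

The zero can also sit at the complex of the two partners, the minimum at the reactant end of the path. That zero yields a barrier that comes to 17.9 kcal/mol above the complex of the two partners, in electronic energy at ωB97M-V/def2-TZVP//B3LYP-D3(BJ)/def2-SVP in the gas phase. The two zeros can also be compared at the level of the geometries. Counted from the complex of the two partners the barrier in electronic energy at B3LYP-D3(BJ)/def2-SVP in the gas phase is 7.0 kcal/mol higher than counted from the separated molecules. One caution: in a basis of this size each partner borrows the other's basis functions once the two are close, which lowers the complex and the transition state by a few kcal/mol against the separated molecules (basis-set superposition).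

Next comes the level of theory, with the geometries held fixed. On the geometries optimised at B3LYP-D3(BJ)/def2-SVP, the saddle point's and those of the minima on both sides, the barrier in electronic energy above the separated molecules in the gas phase comes to 8.9 kcal/mol at B3LYP-D3(BJ)/def2-SVP, 7.2 kcal/mol at B3LYP-D3(BJ)/6-31G(d), 10.5 kcal/mol at M06-2X/6-31G(d), 10.4 kcal/mol at PBE0-D3(BJ)/def2-TZVP and 12.6 kcal/mol at ωB97M-V/def2-TZVP. Each of these can be read against the geometry's own level. From B3LYP-D3(BJ)/def2-SVP to B3LYP-D3(BJ)/6-31G(d)//B3LYP-D3(BJ)/def2-SVP the barrier, counted from the separated molecules, falls by 1.7 kcal/mol; both barriers are in electronic energy in the gas phase. Likewise, from B3LYP-D3(BJ)/def2-SVP to M06-2X/6-31G(d)//B3LYP-D3(BJ)/def2-SVP the barrier, counted from the separated molecules, rises by 1.6 kcal/mol; both barriers are in electronic energy in the gas phase. In the third comparison, from B3LYP-D3(BJ)/def2-SVP to PBE0-D3(BJ)/def2-TZVP//B3LYP-D3(BJ)/def2-SVP the barrier, counted from the separated molecules, rises by 1.5 kcal/mol; both barriers are in electronic energy in the gas phase.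

Where does the step lead? The step reaches a reaction energy that comes to -51.3 kcal/mol between the minima at the two ends of the path, in electronic energy at B3LYP-D3(BJ)/def2-SVP in the gas phase. The step shows a reaction energy that comes to -54.7 kcal/mol between the minima at the two ends of the path, in electronic energy at ωB97M-V/def2-TZVP//B3LYP-D3(BJ)/def2-SVP in the gas phase. The calculation records a reaction energy that comes to -60.0 kcal/mol between the separate, relaxed molecules of the two sides, in electronic energy at ωB97M-V/def2-TZVP//B3LYP-D3(BJ)/def2-SVP in the gas phase. The blind forecast of -50.0 kcal/mol for the reaction energy in electronic energy between the separate, relaxed molecules of the two sides at ωB97M-V/def2-TZVP//B3LYP-D3(BJ)/def2-SVP in the gas phase turned out 10.0 kcal/mol too high.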